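Student: How do I get from the drawn structures of this amide to its barrier, and to which bond has changed further at the saddle point?

Let me put it as a proper problem. Consider the step `C#C[CH2:1][C:2](=O)[NH2:6]>>C#C[CH3:1].O=[C:2]=[NH:6]`, in which `C#C[CH2:1][C:2]([NH2:6])=O` gives `C#C[CH3:1]` and `[NH:6]=[C:2]=O`. Here energies are given in enthalpy at ωB97X-D3/def2-TZVP in the gas phase, unless something else is named, and a barrier is counted from the reactant as the data set optimised it. The energies at ωB97X-D3/def2-TZVP are those of the data set of Grambow, Pattanaik and Green; the set checked that the motion of the imaginary mode fits the bonds that change and reports no path followed down from the saddle point; bond orders, charges and any energy named at B3LYP-D3(BJ)/def2-SVP are ours, on the data set's geometries. How high is the barrier, and which of C2-C1 and C1-H6 is further along at the transition state?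

Now the solution, beginning with the structures. In the reactant, the methylene carbon C1 carries the alkyne group on one side and the carbonyl carbon C2 on the other. C2 is bonded to oxygen and to N6, and N6 carries H6. In the products, C1 has become a methyl carbon that holds the former H6, while C2 keeps only its oxygen and N6. So three bonds must change as drawn: C2-C1 breaks, N6-H6 breaks, and C1-H6 forms. The atoms involved are C1, C2, N6 and H6, and they close a ring of four atoms at the transition state.

What does that ring look like? The calculation gives lengths of 1.45 Å for C1-H6 and 1.26 Å for N6-H6 and 2.09 Å for C2-C1 at the transition state. For scale, it gives C2-C1 measuring 1.53 Å in the reactant as the data set optimised it and N6-H6 measuring 1.00 Å.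

How far has each bond come? A definition is needed here: by bond order is meant the Wiberg bond order in the IAO basis, by charge the IAO charge, at B3LYP-D3(BJ)/def2-SVP on the data set's geometries. On the carbon-carbon bond, C2-C1 has made 67% of its change in bond order at the transition state. On the new bond to hydrogen, C1-H6 has made 31% of its change in bond order. On the bond between nitrogen and hydrogen, N6-H6 has made 53% of its change in bond order. For the pair the problem asks about, C2-C1 is further along than C1-H6 at the transition state.

What of the fourth side of the ring, drawn single in the reactant and double in the product? The calculation gives N6-C2 with a bond order of 1.54 at the transition state.

Where does the saddle point stand overall? By these shares, the three forming and breaking bonds have made 50% of their change in bond order on average, and the transition state is central.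

Which motion belongs to the saddle point? The calculation gives a single imaginary frequency of 2006i cm-1.

How high is the climb? The calculation gives an 82.0 kcal/mol barrier in enthalpy at ωB97X-D3/def2-TZVP in the gas phase (above the reactant as the data set optimised it).

How do the two sides compare in energy? The calculation gives a reaction energy of 9.4 kcal/mol in enthalpy at ωB97X-D3/def2-TZVP in the gas phase (between the two sides as the data set optimised them).

And the way back? For that direction the calculation gives a reverse barrier of 72.6 kcal/mol in enthalpy at ωB97X-D3/def2-TZVP in the gas phase (above the products as the data set optimised them together, as one complex).

The answer: a barrier of 82.0 kcal/mol in enthalpy at ωB97X-D3/def2-TZVP in the gas phase (above the reactant as the data set optimised it); C2-C1 further along than C1-H6 at the transition state.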